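Let me start with what is drawn: `Fc1ccc([N:6]=[N+:2]=[N-:8])cc1.CC(=O)[C:1](C)=[CH2:7]>>CC(=O)[C@@:1]1(C)[N:6](c2ccc(F)cc2)[N:2]=[N:8][CH2:7]1`.

I read the left partner. N6 carries a phenyl ring with fluorine at the position opposite to N6. N6 is bonded to N2, and N2 is bonded to N8. N8 is the end of this chain of three nitrogens and bears nothing else. Now the right partner. C1 carries a methyl group and an acetyl group. C7 is its neighbour across the double bond, a methylene end with two hydrogens.

I compare the two sides. N6-C1 forms. N8-C7 forms. C1-C7 drops to a single bond, and N6-N2 drops to a single bond. In the product, C1, N6, N2, N8 and C7 make a five-membered ring. C1 keeps its methyl and acetyl groups, and N6 keeps its phenyl ring.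

The step drawn here, read from left to right, is a 1,3-dipolar cycloaddition of an azide to an alkene.

At the saddle point the reacting atoms form a ring of five atoms. Its form is s-trans: the oxygen of the carbonyl group on C1 stands on the side of its bond to C1 away from the double bond C1-C7. That saddle point and the minima on both sides were optimised at B3LYP-D3(BJ)/def2-SVP, and each other level is a single point on those geometries.

Two things are open. How high is the barrier? How far does its value differ from level to level? I fix the convention now: the level is B3LYP-D3(BJ)/def2-SVP in the gas phase, the energies are given in electronic energy and a barrier is counted from the separated molecules, unless something else is named.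

I begin by changing the basis set alone. With B3LYP-D3(BJ)/def2-SVP as the reference, B3LYP-D3(BJ)/def2-TZVP//B3LYP-D3(BJ)/def2-SVP gives a barrier, counted from the separated molecules, that is 4.4 kcal/mol higher, in electronic energy in the gas phase. Next I change both the functional and the basis set. With B3LYP-D3(BJ)/def2-SVP as the reference, ωB97X-D/6-311+G(d,p)//B3LYP-D3(BJ)/def2-SVP gives a barrier, counted from the separated molecules, that is 5.3 kcal/mol higher, in electronic energy in the gas phase.

Now I want the heights themselves. On the geometries optimised at B3LYP-D3(BJ)/def2-SVP, the saddle point's and those of the minima on both sides, the barrier in electronic energy above the separated molecules in the gas phase comes to 9.4 kcal/mol at B3LYP-D3(BJ)/def2-SVP, 13.8 kcal/mol at B3LYP-D3(BJ)/def2-TZVP and 14.7 kcal/mol at ωB97X-D/6-311+G(d,p).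

What about the two ends of the path, the relaxed molecules on each side? The calculation assigns the step a reaction energy of -25.9 kcal/mol in electronic energy between the separate, relaxed molecules of the two sides at B3LYP-D3(BJ)/def2-SVP in the gas phase. With the new basis set comes a reaction energy of -18.8 kcal/mol in electronic energy between the separate, relaxed molecules of the two sides at B3LYP-D3(BJ)/def2-TZVP//B3LYP-D3(BJ)/def2-SVP in the gas phase. I end with the remaining level, which has a reaction energy of -30.1 kcal/mol in electronic energy between the separate, relaxed molecules of the two sides at ωB97X-D/6-311+G(d,p)//B3LYP-D3(BJ)/def2-SVP in the gas phase.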